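Step under study: `C(N(c1c(cc(c[c:6]1)-c1ccccc1)C)C(c1ccc(s1)Cn1c(cc(C)n1)C)=O)[CH:9]=[CH2:8]>>N1(C(=O)c2ccc(Cn3c(cc(n3)C)C)s2)C[CH:9][CH2:8][c:6]2c1c(C)cc(-c1ccccc1)c2`.

Reading the drawing: C6 is the radical carbon of the aryl ring. One ring neighbour of C6 carries the amide nitrogen, and the other carries only a hydrogen. The second position ortho to the nitrogen holds a methyl group, and the position para to it holds a phenyl group. The nitrogen also bears the thiophene carbonyl and the allyl group. The allyl group is joined through its methylene, which sits on C9, the inner alkene carbon; C8 is the terminal alkene carbon, with two hydrogens. C8-C6 forms, and C8-C9 becomes a single bond, which leaves the radical on C9.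

The drawing shows a closure of a six-membered ring by an aryl radical at an allyl group.

The forecaster reasoned that an aryl radical should be very reactive. It also expected attack at the unsubstituted terminal carbon to be easy. The short tether should still exact a penalty, since it should make the far alkene carbon hard for C6 to reach. The forecaster judged the step strongly exothermic, so it expected an early transition state with a long forming bond. The tether should pull that bond in slightly compared with an intermolecular addition.

Now the transition state. The optimised structure shows C8-C6 at 2.33 Å at the transition state. The forecast of 2.30 Å for C8-C6 proved 0.03 Å too short. For the alkene bond, the structures give C8-C9 measuring 1.32 Å at the reactant end of the path, a C8-C9 distance of 1.34 Å at the saddle and a C8-C9 distance of 1.49 Å at the product end of the path.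

How high is the climb? Energies are gas-phase electronic energy, measured from the path's first minimum. The neural network potential OrbMol v2 gave both geometries and energies. The closure has a barrier that comes to 4.5 kcal/mol. The blind forecast of 8.0 kcal/mol for the barrier came out 3.5 kcal/mol too high. Last comes a -39.0 kcal/mol reaction energy between the path's two minima. The barrier rests on a single starting conformer. The potential mimics ωB97M-V in def2-TZVPD.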